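The reactant side as drawn holds two molecules, methyl azide and an enal, in `C[N:9]=[N+:8]=[N-:1].C/[CH:4]=[CH:5]/C=O>>C[N:9]1[N:8]=[N:1][C@H:4](C)[C@H:5]1C=O`. The azide is a chain of three nitrogens with a methyl group on one end; the enal is a trans alkene with a methyl group on one carbon and a formyl group on the other. Two bonds form, N9-C5 and N1-C4, and a ring of five atoms closes. In the calculation the reactant end of the path is one complex in which the two partners lie side by side.

The Wiberg bond orders (IAO basis, at B3LYP-D3(BJ)/def2-SVP) of the bonds that change, each at the reactant end of the path, at the transition state and at the product end: N9-C5 0.00, 0.32, 0.97; N1-C4 0.00, 0.42, 0.97; N9-N8 1.55, 1.45, 1.14; C5-C4 1.81, 1.42, 0.95; N8-N1 2.28, 2.04, 1.83. Over the bonds that form or break (N9-C5 and N1-C4), and not over those that only change their order, the synchronicity at the transition state comes to 0.87; at 1 all of them would have gone through the same share of their change in bond order. The transition state has a single imaginary frequency of 395i cm-1; of the stretching of the two forming bonds in that mode N1-C4 makes up the largest share, 58%.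

In e, and once more in the order reactant end of the path, transition state, product end, the labelled atoms bear these IAO charges, at B3LYP-D3(BJ)/def2-SVP: N9 -0.29, -0.17, -0.11; N8 0.33, 0.18, -0.02; N1 -0.21, -0.18, -0.19; C5 -0.20, -0.16, -0.09; C4 -0.05, -0.10, -0.02. N8 is the central nitrogen of the azide, drawn with the formal positive charge and bonded to nitrogen on both sides; the largest shift toward negative charge among the labelled atoms on the way to the transition state is N8's: 0.15 e. N9 is the nitrogen that carries the azide's methyl group and that meets the alkene carbon next to the formyl group; the largest shift toward positive charge among the labelled atoms on the way to the transition state is N9's: 0.12 e. Reactant end of the path, transition state, product end: in that order, the sum of the Wiberg orders of the changing bonds that end at one atom: N8 (N9-N8 and N8-N1): 3.83, 3.49, 2.97, the transition state's neither the lowest nor the highest of the three by as much as 0.10; N9 (N9-C5 and N9-N8): 1.55, 1.77, 2.11, the transition state's neither the lowest nor the highest of the three by as much as 0.10. For the ring closure of the azide onto the alkene the calculation gives a 19.4 kcal/mol barrier in electronic energy above the separated molecules at ωB97M-V/def2-TZVP//B3LYP-D3(BJ)/def2-SVP in the gas phase.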